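Look at what the forecaster looked at: `C[C:1](=[O:2])[N:6](C(F)(F)F)[Si:8](C)(C)C>>C/[C:1]([O:2][Si:8](C)(C)C)=[N:6]\C(F)(F)F`. Its first thought was that no fragment would leave and that the whole change would happen inside one molecule. Now read the drawing with me. On the left, Si8 sits on N6, which also bears the trifluoromethyl group, and C1 carries a methyl group and a double bond to O2. On the right, Si8 sits on O2 and the double bond joins C1 to N6. Read off the two sides: Si8-O2 forms, Si8-N6 breaks, N6-C1 rises to a double bond and C1-O2 drops to a single bond. As drawn, from left to right, this step is a 1,3-shift of a silyl group from nitrogen to oxygen.

What would such a shift cost? The forecaster pictured silicon bound for a moment to both nitrogen and oxygen. It argued that the trifluoromethyl group would make N6 a poor donor to silicon and leave that bond weak and long in the reactant. It reasoned that silicon should prefer the harder oxygen. The forecaster concluded that these effects would make the migration easier than with a plain alkyl group on nitrogen. Against that, it expected the closed ring and the stretching of the bond to nitrogen to add to the cost. From all this it guessed a figure for the barrier.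

And the saddle point? It expected silicon to sit nearly symmetrically between the two heteroatoms, with both partial bonds stretched beyond normal single-bond lengths. The forecaster reasoned that two partial bonds of comparable extension would make the transition state central.

Now to the calculation: what follows is electronic energy at ωB97M-V/def2-TZVP on geometries from B3LYP-D3(BJ)/def2-SVP in the gas phase wherever nothing else is named, with each barrier counted from the minimum at the reactant end of the path. What does the path look like? The saddle point carries a single imaginary frequency of 183i cm-1, and along the path the bonds change in one stage.

How high is the climb? On the geometries optimised at B3LYP-D3(BJ)/def2-SVP, the saddle point's and those of the minima on both sides, the barrier in electronic energy above the minimum at the reactant end of the path in the gas phase comes to 15.3 kcal/mol at B3LYP-D3(BJ)/def2-SVP, 17.2 kcal/mol at M06-2X/6-311+G(d,p), 12.9 kcal/mol at PBE0-D3(BJ)/def2-TZVP, 15.5 kcal/mol at ωB97X-D/6-311+G(d,p) and 13.5 kcal/mol at ωB97M-V/def2-TZVP. The blind forecast of 22.0 kcal/mol for the barrier in electronic energy above the minimum at the reactant end of the path at ωB97M-V/def2-TZVP//B3LYP-D3(BJ)/def2-SVP in the gas phase lies 8.5 kcal/mol over the calculated value. Between the two ends of the path stands a reaction energy in electronic energy between the minima at the two ends of the path at ωB97M-V/def2-TZVP//B3LYP-D3(BJ)/def2-SVP in the gas phase that comes to -4.1 kcal/mol.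

What does a continuum around the molecule do? Going from the gas phase to a conductor-like polarizable continuum model of acetonitrile at B3LYP-D3(BJ)/def2-SVP, in electronic energy, moves the barrier, counted from the reactant at its lowest located minimum, by 0.3 kcal/mol, which counts as about the same. Try the other medium: going from the gas phase to a conductor-like polarizable continuum model of toluene at B3LYP-D3(BJ)/def2-SVP, in electronic energy, moves the barrier, counted from the reactant at its lowest located minimum, by 0.1 kcal/mol, which counts as about the same.

Take the bond to nitrogen next. The optimised structures have an Si8-N6 distance of 1.85 Å at the reactant end of the path and an Si8-N6 distance of 2.08 Å at the transition state. The forecast of 2.10 Å for Si8-N6 is 0.02 Å longer than the calculated value and counts as a hit. Then the bond to oxygen, where the path offers an Si8-O2 distance of 1.75 Å at the product end of the path and an Si8-O2 distance of 2.07 Å at the transition state. The forecast of 2.05 Å for Si8-O2 is 0.02 Å shorter than the calculated value and counts as a hit.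

How far have the bonds come? You need a yardstick for that: bond orders are Wiberg bond orders in the IAO basis and charges are IAO charges, at B3LYP-D3(BJ)/def2-SVP. Start with the heteroatoms, where the calculation has a charge of -0.47 e on N6 at the reactant end of the path and a charge of -0.43 e on N6 at the transition state. For oxygen you read a charge of -0.46 e on O2 at the reactant end of the path and a charge of -0.49 e on O2 at the transition state. At silicon, the saddle point shows a bond order of 0.35 for Si8-O2 and a bond order of 0.43 for Si8-N6. Around C1 you find a bond order of 1.37 for N6-C1 and a bond order of 1.44 for C1-O2. Si8-O2 stands at 50% of its change in bond order, and Si8-N6 stands at 40% of its change in bond order. The two forming and breaking bonds have made 45% of their change in bond order on average, and the structure has a synchronicity of 0.89 at the transition state. What does the motion over the saddle look like? Si8-O2 makes up 71% of the stretching of the two forming and breaking bonds in the imaginary mode, and Si8-N6 makes up 29% of the stretching of the two forming and breaking bonds in the imaginary mode. So to the look of the saddle point as a whole: the blind forecast that the transition state would be central holds: this is a central transition state.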